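`C[C:2]#[CH:1].N[O:7][CH:3]=O`

Two bonds have to form in this step, C3-C1 and C2-O7, and one has to break, C3-O7, while C2-C1, a triple bond in `[CH:1]#[C:2]C`, drops to a double bond. In `[CH:1]#[C:2]C`, C2 bears the methyl group and C1 carries the terminal hydrogen. In `N[O:7][CH:3]=O`, O7 links the amino nitrogen to the formyl carbon C3. The product `C/[C:2](=[CH:1]/[CH:3]=O)[O:7]N` has the amino-oxy group on C2 and the formyl group on C1: both fragments of `NOC=O` have added across the triple bond.

The saddle point was optimised at B3LYP-D3(BJ)/def2-SVP in the gas phase, and there the reacting atoms C1, C2, O7 and C3 form a ring of four atoms. The minima on both sides come from the same optimisation level, and every other level discussed here is a single point on those geometries. Two questions are open for this one saddle point. How high does it lie above the two molecules, and how far does that number differ from level to level?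

Barriers are counted from the separated molecules; unless something else is named they are given in electronic energy, in the gas phase, at B3LYP-D3(BJ)/def2-SVP. On that convention, the step has a barrier of 45.8 kcal/mol in electronic energy above the separated molecules at B3LYP-D3(BJ)/def2-SVP in the gas phase.

The first single point leaves the dispersion term out and keeps the basis set. It comes to a barrier of 49.8 kcal/mol in electronic energy above the separated molecules at B3LYP/def2-SVP//B3LYP-D3(BJ)/def2-SVP in the gas phase. The next level brings another functional and another basis set, and the calculation arrives at a barrier of 54.3 kcal/mol in electronic energy above the separated molecules at M06-2X/def2-TZVP//B3LYP-D3(BJ)/def2-SVP in the gas phase. The last keeps that basis set with a third functional and yields a barrier of 51.7 kcal/mol in electronic energy above the separated molecules at ωB97M-V/def2-TZVP//B3LYP-D3(BJ)/def2-SVP in the gas phase.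

What does the dispersion term contribute at the geometry's own level? At B3LYP-D3(BJ)/def2-SVP, in electronic energy, the D3(BJ) dispersion term lowers the barrier, counted from the separated molecules, by 4.1 kcal/mol. How far do the two remaining levels stand from the geometry's own? For the first of them, going from B3LYP-D3(BJ)/def2-SVP to M06-2X/def2-TZVP//B3LYP-D3(BJ)/def2-SVP, in electronic energy in the gas phase, raises the barrier, counted from the separated molecules, by 8.5 kcal/mol. For the second, going from B3LYP-D3(BJ)/def2-SVP to ωB97M-V/def2-TZVP//B3LYP-D3(BJ)/def2-SVP, in electronic energy in the gas phase, raises the barrier, counted from the separated molecules, by 5.9 kcal/mol.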